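Take the step as drawn, and start with what sits on the reacting atoms: `O=[c:9]1[o:1][n:7][c:6](-[c:3]2ccc(-c3ccco3)nc2)[o:4]1>>O=[C:9]=[O:1].c1coc(-c2cc[c:3]([N:7]=[C:6]=[O:4])cn2)c1`. As drawn, from left to right, this step is a loss of carbon dioxide from a dioxazolone to an isocyanate (the Lossen type). What stands on the left? A single molecule, three rings joined in a row: a furan, a pyridine and the five-membered dioxazolone. What sits at C6? This ring carbon is bonded to N7 and O4, and its third partner is C3, a carbon of the pyridine ring. Where is C3 in that ring? It lies one carbon away from the pyridine nitrogen, and the furan ring is attached on the other side of that nitrogen, at the carbon right next to it. The furan is joined there through a carbon next to its own oxygen. What sits at C9? This second ring carbon is bonded to O1 and O4, and it carries a third oxygen outside the ring, as a carbonyl group. O1 in turn is bonded to N7, and N7 has no substituent beyond its two ring partners. What stands on the right? Two separate molecules. One is carbon dioxide, built from C9, O1 and the carbonyl oxygen. The other is the isocyanate, a chain of N7, C6 and O4 with two double bonds, attached to the pyridine ring at C3. Which bond is new? C3-N7 forms. Which are gone? C3-C6 breaks, N7-O1 breaks and C9-O4 breaks. C6-O4 rises to a double bond, and O1-C9 rises to a double bond. Each reaction energy is taken between the separate, relaxed molecules of the two sides; the energies are electronic, in the gas phase; one set of geometries, optimised at B3LYP-D3(BJ)/def2-SVP, serves both levels. For this step the calculation gives a reaction energy of -39.5 kcal/mol at M06-2X/def2-TZVP and of -37.9 kcal/mol at ωB97M-V/def2-TZVP, a shift of +1.6 kcal/mol. In this class, with 256 steps counted, the shift has a median of +1.6 kcal/mol, eight of ten from +1.4 kcal/mol to +1.9 kcal/mol; among those counted, this step lies inside that span. For a further step in this class, the estimate of the reaction energy at ωB97M-V/def2-TZVP is the value at M06-2X/def2-TZVP plus 1.6 kcal/mol; the margin is 0.3 kcal/mol (how far the span above reaches from its median); it is the shift's spread that the margin measures: how near either level comes to the true value is another matter. Worked on this step, -39.5 kcal/mol plus 1.6 kcal/mol makes -37.9 kcal/mol: the value at ωB97M-V/def2-TZVP, to the tenth.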